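Which groups sit on or next to the reacting atoms of `C[C@H:9]1[CH:2]=[C:7](c2cc(F)cc(F)c2)[CH2:3][C:6]1=[O:8]>>C/[CH:9]=[CH:2]/[C:7](c1cc(F)cc(F)c1)=[CH2:3].[C-:6]#[O+:8]`?

The carbonyl carbon C6, double-bonded to O8, is flanked by C9 and C3. C9 bears a methyl group and one hydrogen and is a stereocentre. C3 is a methylene carrying two hydrogens. C2 bears one hydrogen, and C7 bears a phenyl ring with a fluorine at each of the two positions meta to C7.

As drawn, from left to right, this step is a cheletropic loss of carbon monoxide from a cyclic ketone to a diene.

How is the reactant built? Five atoms make up its ring: C6, C9, C2, C7 and C3, in that order. C2-C7 is the one double bond within the ring, and O8 stands outside it on C6. The fluorinated phenyl ring is attached directly to C7.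

Which bonds break? There are two, C9-C6 and C3-C6, and they are the two ring bonds at the carbonyl carbon. With both gone, C6 and O8 form a separate molecule, and the other four ring atoms remain as an open chain.

What becomes of the bonds that remain? C9-C2 rises to a double bond. C7-C3 rises to a double bond. C2-C7 drops to a single bond. C6-O8 rises to a triple bond.

What is new in the products? The open chain is the diene `[CH2:3]=[C:7](/[CH:2]=[CH:9]/C)c1cc(F)cc(F)c1`, in which C9 has lost its stereocentre and now carries its methyl group on a double bond drawn trans, while C3 is a terminal methylene. The other product is carbon monoxide, `[C-:6]#[O+:8]`, drawn with a negative formal charge on C6 and a positive one on O8.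

Electronic energies in the gas phase, barriers from the reactant at its lowest located minimum; both levels on geometries from B3LYP-D3(BJ)/def2-SVP.

At B3LYP/def2-SVP this step's barrier is 53.4 kcal/mol, at B3LYP-D3(BJ)/def2-SVP 52.7 kcal/mol: a move by -0.7 kcal/mol.

The class's own record, 378 steps computed alike: a median move of -1.1 kcal/mol, eight of ten from -1.8 kcal/mol to -0.6 kcal/mol: this step lies inside that span.

Add the class's median to a barrier at B3LYP/def2-SVP: in eight of ten or more of these steps the sum lay within 0.7 kcal/mol of the barrier at B3LYP-D3(BJ)/def2-SVP; on a next step of the class allow for as much.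

Tried on this step: 52.3 kcal/mol expected, 52.7 kcal/mol found at B3LYP-D3(BJ)/def2-SVP: off by 0.4 kcal/mol, inside the allowance.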